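The tert-butyl member: `C/[N+:9]([CH2-:8])=[CH:4]\C#N.CC(C)(C)[CH:6]=[CH2:7]>>CC(C)(C)[C@@H:6]1[CH2:8][N:9](C)[C@H:4](C#N)[CH2:7]1`

The methoxy member: `C/[N+:9]([CH2-:8])=[CH:4]\C#N.CO[CH:6]=[CH2:7]>>CO[C@H:6]1[CH2:8][N:9](C)[C@@H:4](C#N)[CH2:7]1`

Each of the two reactions drawn here, read from left to right, is a 1,3-dipolar cycloaddition of an azomethine ylide to an alkene.

Both reactions share one azomethine ylide, a chain of C8, N9 and C4. C8 is a methylene end with the formal negative charge, N9 has the formal positive charge and a methyl group, and C4 is double-bonded to N9 and bears a hydrogen and a cyano group. The partner in each reaction is a terminal alkene with a double bond between C6 and C7: C7 is the unsubstituted methylene end, and C6 carries one hydrogen and the varied group. Two bonds form in each reaction, C4-C7 and C8-C6, and no bond breaks as drawn. C7-C6 drops to a single bond, and the ylide's carbon-nitrogen double bond is drawn as a single bond in the product. The one change lies on C6: the tert-butyl member has a tert-butyl group there, attached through its quaternary carbon, and the methoxy member has a methoxy group, attached through its oxygen. This group therefore sits directly on a reacting atom. Each product is a saturated five-membered ring of C4, C7, C6, C8 and N9, with the methyl group on N9, the cyano group on C4 and the varied group on C6.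

The geometries come from B3LYP-D3(BJ)/def2-SVP for both levels; a gap is called only where it is larger than 1.0 kcal/mol; the numbers compared are electronic energies in the gas phase; a barrier means, for both members, the height above the separated molecules. Each member's transition state is the endo one; the exo paths are not compared here.

At M06-2X/def2-TZVP one finds a barrier of 6.1 kcal/mol for the tert-butyl member and of 7.9 kcal/mol for the methoxy member; the tert-butyl member's is the lower by 1.8 kcal/mol.

The tert-butyl member comes to a barrier of 5.6 kcal/mol at ωB97M-V/def2-TZVP, the methoxy member to one of 7.5 kcal/mol; the gap is 1.9 kcal/mol, and the lower barrier is the tert-butyl member's.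

Set against M06-2X/def2-TZVP, ωB97M-V/def2-TZVP moves the tert-butyl member's barrier by -0.5 kcal/mol and the methoxy member's by -0.4 kcal/mol; with its sign, as the methoxy member's barrier less the tert-butyl member's, the gap reads +1.8 kcal/mol and then +1.9 kcal/mol: a move of 0.1 kcal/mol.

Across 93 counted pairs of 110 reactions in this class, a single barrier moves by a median of 0.2 kcal/mol, the gap of a pair by a median of 0.2 kcal/mol, signs left aside; eight of ten gaps keep within 0.4 kcal/mol; among the 60 pairs with a called gap at M06-2X/def2-TZVP the order is the same at ωB97M-V/def2-TZVP for 56, the other way round for none and too close to call for 4; this pair is among those counted.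

Where a further pair of the class comes in, the gap at M06-2X/def2-TZVP stands for the gap at ωB97M-V/def2-TZVP, give or take 0.4 kcal/mol in eight cases of ten; against a gap's 0.2 kcal/mol, a barrier's own median move is 0.2 kcal/mol: no more; these numbers leave aside how near either level comes to the truth.

Worked on this pair: a move of 0.1 kcal/mol, within the 0.4 kcal/mol that eight of ten keep; the order of the two holds, with the tert-butyl member the lower at M06-2X/def2-TZVP as at ωB97M-V/def2-TZVP.

How often such an estimate holds was counted on some computed cases of the class; for further cases it may hold less often.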